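The forecaster saw the drawn structures, the list of bonds that change, and the level and medium asked for; it saw no energy, no length and no bond order from the calculation. The reaction is `C[OH:4].[H]/N=[C:2](/C)[CH:8]=C>>[H]/N=[C:2](/C)[O:4]C.C=[CH2:8]`. Read off the drawing, partner A is `C[OH:4]`, which bears H4 and O4, and partner B is `[H]/N=[C:2](/C)[CH:8]=C`, which bears C2 and C8. Four bonds are involved. H4-C8 forms and O4-C2 forms, while O4-H4 breaks and C2-C8 breaks. The four named atoms H4, O4, C2 and C8 make up a ring of four atoms at the transition state. The products are `[H]/N=C(/C)OC`, in which the methoxy oxygen now stands on the imine carbon, and `C=C`, which carries away the hydrogen that stood on oxygen.

The forecaster reasoned that a ring this tight would leave the reacting orbitals with poor overlap. It reasoned that the hydrogen would have to cross the ring while the oxygen reached for a carbon that already bears a double bond to nitrogen. The forecaster judged that no polar help should be available, and it thought the alcohol a weak nucleophile and a weak acid. The imine carbon was thought to be only mildly electrophilic. The forecaster argued that cutting a carbon-carbon single bond in one motion should be costly in itself, so it expected a very high barrier. For the geometry, the forecaster pictured the hydrogen roughly midway in its transfer at the saddle point. The bond from oxygen to hydrogen was expected to be stretched yet still present, and the new bond from hydrogen to carbon was expected to be still long. The forecaster assumed that the products would be somewhat more stable than the reactants, and it thought the heavy-atom bonds would each be about midway in their change. From these two points the forecaster concluded that the transition state should be central.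

The geometry comes first. In partner A the optimised structures have O4-H4 at 0.97 Å at the reactant end of the path, and the same bond stands with O4-H4 at 1.29 Å at the transition state. On this bond, the forecast of 1.25 Å for O4-H4 came out 0.04 Å too short, which counts as a hit. The hydrogen's new contact is found with H4-C8 at 1.31 Å, and the path ends with H4-C8 at 1.09 Å at the product end of the path. The blind forecast of 1.40 Å for H4-C8 at the transition state came out 0.09 Å too long, which counts as a hit. The two heavy-atom bonds complete the ring. The carbon-carbon bond of partner B begins with C2-C8 at 1.48 Å at the reactant end of the path and reaches C2-C8 at 1.99 Å at the transition state. The carbon-oxygen contact has O4-C2 at 1.89 Å, against O4-C2 at 1.36 Å at the product end of the path.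

How far has each bond come in its bond order? For this question, bond orders are Wiberg bond orders in the IAO basis and charges are IAO charges, at B3LYP-D3(BJ)/def2-SVP. Of the two breaking bonds, O4-H4 has covered 60% of the way to its product bond order at the transition state, and C2-C8 has covered 61% of the way to its product bond order. Of the two forming bonds, H4-C8 has covered 48% of the way to its product bond order, and O4-C2 has covered 39% of the way to its product bond order. Across the ring, the four forming and breaking bonds have made 52% of their change in bond order on average. The same analysis yields a synchronicity of 0.89 at the transition state, and the path has a single stage. As to the position of the saddle point, the blind forecast that the transition state would be central holds: this is a central transition state.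

The energies remain. By convention, what follows is electronic energy at M06-2X/def2-TZVP on geometries from B3LYP-D3(BJ)/def2-SVP in the gas phase wherever nothing else is named, with each barrier counted from the separated molecules. The cost can be divided between the two molecules at the level of the geometries. Bending and stretching each molecule into the shape that it has in the ring takes energy, and the contact between the two shapes returns some of it: the 34.2 kcal/mol of electronic energy to distort partner A, the 56.1 kcal/mol of electronic energy to distort partner B and the electronic interaction energy of -21.0 kcal/mol between them add up to the barrier of 69.3 kcal/mol in electronic energy above the separated molecules at B3LYP-D3(BJ)/def2-SVP in the gas phase. Between the two molecules, the electronic distortion energy of partner B at B3LYP-D3(BJ)/def2-SVP in the gas phase, 56.1 kcal/mol, is larger than that of partner A, 34.2 kcal/mol. For the whole reaction the calculation gives a -3.5 kcal/mol reaction energy in electronic energy between the separate, relaxed molecules of the two sides at M06-2X/def2-TZVP//B3LYP-D3(BJ)/def2-SVP in the gas phase. The climb to the four-atom ring comes out as a barrier of 79.6 kcal/mol in electronic energy above the separated molecules at M06-2X/def2-TZVP//B3LYP-D3(BJ)/def2-SVP in the gas phase. Against this number, the blind forecast of 62.0 kcal/mol for the barrier in electronic energy above the separated molecules at M06-2X/def2-TZVP//B3LYP-D3(BJ)/def2-SVP in the gas phase came out 17.6 kcal/mol too low.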